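Let us look at `C[O:8][C@H:5]1CO[C@H:1]1C` and see what is attached where. You have a four-membered ring holding one oxygen atom. C5 carries a methoxy group through O8, and it carries the hydrogen H5. Its ring neighbour C1 carries a methyl group and is bonded to the ring oxygen. On the other side of C5 sits a methylene group, which leads back to that same ring oxygen.

Now compare with `C[O+:8]=[C-:5]CO[CH2:1]C`. What has to happen? The ring bond C5-C1 breaks, so the ring opens to a chain. C5-H5 breaks as well, and C1-H5 forms, so H5 ends up on the neighbouring carbon and C1 becomes part of an ethyl ether. C5 is left with two neighbours only, O8 and the methylene group, and is drawn with a negative formal charge beside a positive one on O8. O8-C5 rises to a double bond in the drawing.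

Which atoms close a ring at the saddle point? C1, C5 and H5 form a three-membered ring of reacting atoms there, and O8-C5 lies outside it.

The saddle point and the minima on both sides of it were optimised at B3LYP-D3(BJ)/def2-SVP. Every other level named below is a single point on those structures. Two questions are open. How high is the barrier for this hydrogen shift with ring opening? And how does that number differ from one level to another?

You need a convention for that: energies are given in electronic energy at B3LYP-D3(BJ)/def2-SVP in the gas phase, unless something else is named, and a barrier is counted from the minimum at the reactant end of the path.

At the geometry's own level, this step has a 68.9 kcal/mol barrier in electronic energy above the minimum at the reactant end of the path at B3LYP-D3(BJ)/def2-SVP in the gas phase. Between the two ends, the calculation finds a reaction energy of 43.0 kcal/mol in electronic energy between the minima at the two ends of the path at B3LYP-D3(BJ)/def2-SVP in the gas phase.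

Take the next level by name. Here you get a 73.7 kcal/mol barrier in electronic energy above the minimum at the reactant end of the path at M06-2X/def2-TZVP//B3LYP-D3(BJ)/def2-SVP in the gas phase, and beside it stands a reaction energy of 42.1 kcal/mol in electronic energy between the minima at the two ends of the path at M06-2X/def2-TZVP//B3LYP-D3(BJ)/def2-SVP in the gas phase. As for the shift, in electronic energy in the gas phase, the change from B3LYP-D3(BJ)/def2-SVP to M06-2X/def2-TZVP//B3LYP-D3(BJ)/def2-SVP raises the barrier, counted from the minimum at the reactant end of the path, by 4.8 kcal/mol.

And the third level? The same structures yield a 73.7 kcal/mol barrier in electronic energy above the minimum at the reactant end of the path at ωB97M-V/def2-TZVP//B3LYP-D3(BJ)/def2-SVP in the gas phase, along with a reaction energy of 41.9 kcal/mol in electronic energy between the minima at the two ends of the path at ωB97M-V/def2-TZVP//B3LYP-D3(BJ)/def2-SVP in the gas phase. Set against the geometry's own level, in electronic energy in the gas phase, the change from B3LYP-D3(BJ)/def2-SVP to ωB97M-V/def2-TZVP//B3LYP-D3(BJ)/def2-SVP raises the barrier, counted from the minimum at the reactant end of the path, by 4.8 kcal/mol.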